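Look first at what sits on the reacting atoms of `CCOC(=O)[C@H:6]([C:8]#[CH:5])[O:9][CH:7]=[CH2:4]`. C6 carries three things: the ethyl ester group, the ethynyl group that begins at C8, and the ether oxygen O9. O9 in turn bears a vinyl group, C7 and C4. What must happen to reach `CCOC(=O)[CH:6]=[C:8]=[CH:5][CH2:4][CH:7]=[O:9]`? C4-C5 forms and O9-C6 breaks. C7-O9 rises to a double bond and C6-C8 rises to a double bond. C4-C7 drops to a single bond and C5-C8 drops to a double bond. At the transition state the reacting atoms form a ring of six atoms, with the ester carbonyl group s-cis to the forming C6-C8 double bond.

What would you expect without a computer? The forecaster reasoned that the ester group on C6 should ease the breaking of the bond to oxygen. It thought that the linear alkyne end would distort the ring and spoil the overlap. The forecaster judged the s-cis shape to be the costlier arrangement and expected a barrier at the upper end for shifts of this kind. For the reaction energy, the forecaster argued that a strong carbonyl bond and a new bond between carbons would outweigh the cost of the cumulated system, so the step should release energy.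

Now you need a convention: barriers are counted from the reactant at its lowest located minimum; unless something else is named they are given in electronic energy, in the gas phase, at ωB97M-V/def2-TZVP//B3LYP-D3(BJ)/def2-SVP. For this saddle point the calculation finds a barrier of 31.7 kcal/mol in electronic energy above the reactant at its lowest located minimum at ωB97M-V/def2-TZVP//B3LYP-D3(BJ)/def2-SVP in the gas phase. On the height, the blind forecast of 31.0 kcal/mol for the barrier in electronic energy above the reactant at its lowest located minimum at ωB97M-V/def2-TZVP//B3LYP-D3(BJ)/def2-SVP in the gas phase lies 0.7 kcal/mol under the calculated value and counts as a hit. The two sides of the step are separated by a reaction energy in electronic energy between the separate, relaxed molecules of the two sides at ωB97M-V/def2-TZVP//B3LYP-D3(BJ)/def2-SVP in the gas phase that comes to -26.2 kcal/mol. The blind forecast of -17.0 kcal/mol for the reaction energy in electronic energy between the separate, relaxed molecules of the two sides at ωB97M-V/def2-TZVP//B3LYP-D3(BJ)/def2-SVP in the gas phase lies 9.2 kcal/mol over the calculated value.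

Is that one number the barrier? It is one of several. As a first correction, going from electronic energy to electronic energy with zero-point energy at B3LYP-D3(BJ)/def2-SVP in the gas phase lowers the barrier, counted from the reactant at its lowest located minimum, by 1.8 kcal/mol. The enthalpy of activation is the difference in heat content between the saddle point and the reactant, thermal terms included. Here going from electronic energy to enthalpy at B3LYP-D3(BJ)/def2-SVP in the gas phase lowers the barrier, counted from the reactant at its lowest located minimum, by 2.0 kcal/mol. With free energy you get a barrier of 29.9 kcal/mol in free energy (harmonic, 1 atm) above the reactant at its lowest located minimum at ωB97M-V/def2-TZVP//B3LYP-D3(BJ)/def2-SVP in the gas phase. Treat the low modes differently and you have a barrier of 30.1 kcal/mol in free energy (low modes after Grimme, 1 atm) above the reactant at its lowest located minimum at ωB97M-V/def2-TZVP//B3LYP-D3(BJ)/def2-SVP in the gas phase. The other standard state leaves you with a barrier of 30.1 kcal/mol in free energy (low modes after Grimme, 1 M) above the reactant at its lowest located minimum at ωB97M-V/def2-TZVP//B3LYP-D3(BJ)/def2-SVP in the gas phase.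

What do other levels say on the same geometries? Side by side, the barrier in electronic energy above the reactant at its lowest located minimum in the gas phase, always with the saddle point and the minima on both sides as optimised at B3LYP-D3(BJ)/def2-SVP, comes to 26.2 kcal/mol at B3LYP-D3(BJ)/def2-SVP, 24.2 kcal/mol at B3LYP-D3(BJ)/6-31G(d), 32.0 kcal/mol at M06-2X/6-311+G(d,p), 27.3 kcal/mol at PBE0-D3(BJ)/def2-TZVP and 31.7 kcal/mol at ωB97M-V/def2-TZVP. Against the geometry's own level, going from B3LYP-D3(BJ)/def2-SVP to B3LYP-D3(BJ)/6-31G(d)//B3LYP-D3(BJ)/def2-SVP, in electronic energy in the gas phase, lowers the barrier, counted from the reactant at its lowest located minimum, by 2.0 kcal/mol. Next, going from B3LYP-D3(BJ)/def2-SVP to PBE0-D3(BJ)/def2-TZVP//B3LYP-D3(BJ)/def2-SVP, in electronic energy in the gas phase, raises the barrier, counted from the reactant at its lowest located minimum, by 1.1 kcal/mol. Finally, going from B3LYP-D3(BJ)/def2-SVP to M06-2X/6-311+G(d,p)//B3LYP-D3(BJ)/def2-SVP, in electronic energy in the gas phase, raises the barrier, counted from the reactant at its lowest located minimum, by 5.8 kcal/mol.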